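If `C/N=[N+](\C)[N-]C(=O)C(F)(F)F` meets `C#Cc1ccccn1`, which way round do the two molecules join?

Let us begin with what both ways have in common. The chain of three nitrogens in `C/[N:8]=[N+:9](\C)[N-:6]C(=O)C(F)(F)F` runs from N8, which bears a methyl group, through N9, which bears the other methyl group and the formal positive charge, to N6, which bears the formal negative charge and the trifluoroacetyl group. The other molecule, `c1ccc([C:2]#[CH:4])nc1`, offers the triple bond C2-C4, where C2 carries the pyridine ring and C4 carries a hydrogen. Each end of the nitrogen chain takes one carbon of that triple bond, so a ring of five atoms closes, made of the three nitrogens and the two carbons. In both products N8-N9 drops to a single bond, and C2-C4 remains in the ring as a double bond.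

The fork lies in the pairing. On path 1, N8-C4 forms and N6-C2 forms: `C/[N:8]=[N+:9](\C)[N-:6]C(=O)C(F)(F)F.c1ccc([C:2]#[CH:4])nc1>>C[N:8]1[N:9](C)[N:6](C(=O)C(F)(F)F)[C:2](c2ccccn2)=[CH:4]1`. The pyridine ring then stands on the ring carbon joined to N6, the nitrogen with the trifluoroacetyl group. On path 2, N8-C2 forms and N6-C4 forms: `C/[N:8]=[N+:9](\C)[N-:6]C(=O)C(F)(F)F.c1ccc([C:2]#[CH:4])nc1>>C[N:8]1[N:9](C)[N:6](C(=O)C(F)(F)F)[CH:4]=[C:2]1c1ccccn1`. Here the pyridine ring stands on the ring carbon joined to N8, a nitrogen with a methyl group.

Two questions are open. What does the transition state look like on each path, and how high is each barrier?

Take path 1. The reacting atoms form a ring of five atoms at its transition state, with C4 meeting the methyl-bearing end of the chain and C2 meeting the acylated end. How far apart are the atoms of each new bond? N8-C4 at the transition state of path 1, 1.98 Å, is shorter than N6-C2, 2.35 Å. Distance alone tells only part of the story, and a second measure helps in following each new bond: by bond order is meant the Wiberg bond order in the IAO basis, at B3LYP-D3(BJ)/def2-SVP. On that measure, N8-C4 has made 37% of its change in bond order at the transition state of path 1, and N6-C2 has made 22% of its change in bond order.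

Now turn the alkyne round for path 2. The reacting atoms again form a ring of five atoms, this time with C2 meeting N8 and C4 meeting N6. The same two questions apply to this structure. N8-C2 at the transition state of path 2, 2.26 Å, is longer than N6-C4, 2.03 Å. As for the bond orders, N8-C2 has made 27% of its change in bond order at the transition state of path 2, and N6-C4 has made 35% of its change in bond order.

With both structures in view, the energies can come in. What follows is electronic energy at ωB97M-V/def2-TZVP on geometries from B3LYP-D3(BJ)/def2-SVP in the gas phase wherever nothing else is named, with each barrier counted from the separated molecules. Setting the two paths side by side, from path 1 to path 2 the barrier in electronic energy above the separated molecules at ωB97M-V/def2-TZVP//B3LYP-D3(BJ)/def2-SVP in the gas phase goes down by 1.8 kcal/mol, from 10.7 kcal/mol to 8.9 kcal/mol. Path 2 is favoured over path 1, of the paths computed.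

What can be said of the two transition states along their paths? The transition state is early in both paths.

And what of the products, which differ in the ring atom that carries the pyridine ring? The reaction energy in electronic energy between the separate, relaxed molecules of the two sides at ωB97M-V/def2-TZVP//B3LYP-D3(BJ)/def2-SVP in the gas phase on path 1, -64.6 kcal/mol, and that on path 2, -65.4 kcal/mol, are about the same.

One more pair of barriers belongs beside these, from the method that supplied the structures. The barrier in electronic energy above the separated molecules at B3LYP-D3(BJ)/def2-SVP in the gas phase on path 1, 3.9 kcal/mol, is higher than that on path 2, 2.3 kcal/mol.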